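`N[C:2](O)=[O:3].N[CH2:5]N`

Notes on this one, starting with the groups on the reacting atoms as drawn. C2 carries an amino group, a hydroxyl group and a double bond to O3, so it has three neighbours, all of them heteroatoms, none of them a carbon or a hydrogen. C5 carries two amino groups and two hydrogens, and H5 is one of those two hydrogens. The molecule with C2 is carbamic acid, the one with C5 is methanediamine: one carbon in each, both neutral, no formal charge anywhere. The step as drawn: `N[C:2](O)=[O:3].N[CH2:5]N>>N[C:2](O)([OH:3])[CH:5](N)N`. Steps of two public data sets, computed anew, with the same pattern of forming, breaking and order-changing bonds between the same elements make up its class.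

Now the changes, read from the labels. Two bonds form, one breaks, and a fourth bond changes order. C5-C2 forms and joins the two molecules through their carbons; neither reactant has a carbon-carbon bond. C5-H5 breaks and H5-O3 forms in the same step. C2-O3 drops to a single bond. Note which hydrogen this is: both molecules also have hydrogens on nitrogen, and carbamic acid has one on oxygen, yet H5 is a hydrogen on carbon. The amino groups and the original hydroxyl group keep all their bonds as drawn. At the saddle point the reacting atoms form a ring of four atoms: C2, O3, H5 and C5. Every atom of both molecules stays in the product, with nothing split off. New in it is a two-carbon chain: C2 now bears C5, an amino group and two hydroxyl groups, O3 being in one of them, all by single bonds, and C5 bears C2, two amino groups and one hydrogen.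

Barriers from the separated molecules, in electronic energy, in the gas phase, on geometries optimised at B3LYP-D3(BJ)/def2-SVP. The barrier of this step: 84.1 kcal/mol at B3LYP/def2-SVP; 78.9 kcal/mol at B3LYP-D3(BJ)/def2-SVP; the move, -5.2 kcal/mol. Over 89 steps of the class, computed alike, that change has a median of -4.8 kcal/mol; its middle eight tenths run from -6.6 kcal/mol to -3.8 kcal/mol: this step lies inside that span. The barrier at B3LYP/def2-SVP with the class's median added came within 1.8 kcal/mol of the barrier at B3LYP-D3(BJ)/def2-SVP in eight of ten or more of these steps: allow for as much on a next step of the class. For this step too the sum came within the allowance: 79.3 kcal/mol, 0.4 kcal/mol from its barrier at B3LYP-D3(BJ)/def2-SVP; with nothing added the two barriers lie 5.2 kcal/mol apart; this step is one of the 89 steps counted.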